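Which bonds have to be made in `O=[N+]([O-])/[CH:2]=[CH:1]/[CH:4]=[CH2:6].Fc1c(F)c(F)c(C[CH:8]=[O:7])c(F)c1F>>O=[N+]([O-])[C@@H:2]1[CH:1]=[CH:4][CH2:6][C@@H:8](Cc2c(F)c(F)c(F)c(F)c2F)[O:7]1`? C6-C8 forms between the methylene end of the diene `[CH2:6]=[CH:4]/[CH:1]=[CH:2]/[N+](=O)[O-]` and the aldehyde carbon, and C2-O7 forms between the carbon that bears the nitro group and the aldehyde oxygen. No atom leaves either molecule. C8-O7 drops to a single bond, and so do C6-C4 and C1-C2, while C4-C1 rises to a double bond. At the transition state the reacting atoms form a ring of six atoms, in each of the four members.

What differs from member to member? The diene stays the same, and the variation lies in the aldehyde: `[O:7]=[CH:8]Cc1c(F)c(F)c(F)c(F)c1F`, `[O:7]=[CH:8]Cc1cc(F)cc(F)c1`, `[O:7]=[CH:8]CF` and `[O:7]=[CH:8]Cc1ccc(Br)cc1`. In all four, C8 carries a methylene carbon, and the varied group stands on that carbon, outside the ring that closes. Three members place a benzene ring there. The pentafluorophenyl ring has fluorine on all five free ring positions, the 3,5-difluorophenyl ring has two fluorine atoms, and the 4-bromophenyl ring has one bromine atom opposite the chain. The fluoro member has a single fluorine atom directly on the methylene carbon, and no ring at all.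

How high is the climb to the transition state for these four aldehydes? For all the energies that come now, the level is ωB97M-V/def2-TZVP//B3LYP-D3(BJ)/def2-SVP in the gas phase, the energies are given in electronic energy and a barrier is counted from the separated molecules, unless something else is named. Each member's transition state is the exo one; the endo paths are not compared here. Among the two rings that bear fluorine, the barrier in electronic energy above the separated molecules at ωB97M-V/def2-TZVP//B3LYP-D3(BJ)/def2-SVP in the gas phase for the 3,5-difluorophenyl member, 26.2 kcal/mol, is lower than that for the pentafluorophenyl member, 27.4 kcal/mol. For the remaining two members, the barrier in electronic energy above the separated molecules at ωB97M-V/def2-TZVP//B3LYP-D3(BJ)/def2-SVP in the gas phase for the fluoro member, 26.8 kcal/mol, and that for the 4-bromophenyl member, 25.8 kcal/mol, are about the same. Across the whole series the calculation arrives at a range of 1.6 kcal/mol between the lowest and the highest value of the barrier in electronic energy above the separated molecules at ωB97M-V/def2-TZVP//B3LYP-D3(BJ)/def2-SVP in the gas phase in the series.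

Does the reaction energy change from member to member along with the barrier? In rising order of the reaction energy in electronic energy between the separate, relaxed molecules of the two sides at ωB97M-V/def2-TZVP//B3LYP-D3(BJ)/def2-SVP in the gas phase: the fluoro member, -34.0 kcal/mol, and the pentafluorophenyl member, -33.4 kcal/mol, and the 3,5-difluorophenyl member, -33.3 kcal/mol, and the 4-bromophenyl member, -33.0 kcal/mol, about the same.

How far have the two new bonds come at the transition state? Bond orders are Wiberg bond orders in the IAO basis, at B3LYP-D3(BJ)/def2-SVP. The place of that point on the path comes from the calculation as well: the transition state is central in all four members. Take the aldehyde with the five ring fluorines. C6-C8 has made 50% of its change in bond order at the transition state of the pentafluorophenyl member, and C2-O7 has made 39% of its change in bond order. On average the two forming bonds stand at 44% of their change in bond order. Now the aldehyde with its fluorine on the methylene carbon. C6-C8 has made 47% of its change in bond order at the transition state of the fluoro member, and C2-O7 has made 33% of its change in bond order. On average the two forming bonds stand at 40% of their change in bond order. The other two rings complete the set. On average the two forming bonds stand at 42% of their change in bond order at the transition state of the 3,5-difluorophenyl member, and on average the two forming bonds stand at 42% of their change in bond order at the transition state of the 4-bromophenyl member.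

One question remains: how evenly do the two new bonds change on the way to the transition state? Here the calculation has a synchronicity of 0.88 at the transition state of the pentafluorophenyl member and a synchronicity of 0.84 at the transition state of the 3,5-difluorophenyl member. Beside them stand a synchronicity of 0.83 at the transition state of the fluoro member and a synchronicity of 0.83 at the transition state of the 4-bromophenyl member.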